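As drawn in `O=[CH:6][NH:8][C:1](=O)[OH:2]>>O=[CH:6][OH:2].O=[C:1]=[NH:8]`, one nitrogen, N8, carries a formyl group on one side and a carboxyl group on the other, with a hydrogen as its third substituent. By its class are meant the steps of two public data sets, computed anew, that share its pattern of bonds formed, broken and changed in order between the same elements.

What is the starting molecule? It is a single open-chain molecule, a carbamic acid with a formyl group on its nitrogen. C6 is the formyl carbon: it bears one hydrogen and a doubly bonded oxygen. C1 is the carboxyl carbon: it bears a doubly bonded oxygen and the hydroxyl oxygen O2, and O2 carries the acid hydrogen. No further substituent stands anywhere in the molecule.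

Which atoms react? There are four of them: C6, N8, C1 and O2. N8 links the two carbons, and O2 is bonded to C1. The oxygens doubly bonded to C6 and C1 stay on their carbons throughout.

Which bonds change? The hydroxyl oxygen O2 passes from one carbon to the other, and the nitrogen parts from the formyl carbon. C6-O2 forms. N8-C6 breaks. C1-O2 breaks. N8-C1 rises to a double bond. All four changes belong to the same step, and no hydrogen changes its atom: the one on O2 stays on O2, and the one on N8 stays on N8.

What shape do the reacting atoms take? At the saddle point they form a ring of four atoms, made up of C6, N8, C1 and O2.

What comes out? Two separate molecules: formic acid, with the new C6-O2 bond, and isocyanic acid, in which C1 now bears two doubly bonded neighbours, N8 and its oxygen.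

Gas phase, electronic energies, barriers from the minimum at the reactant end of the path; the geometries come from B3LYP-D3(BJ)/def2-SVP. From M06-2X/def2-TZVP to ωB97M-V/def2-TZVP this step's barrier goes from 63.0 kcal/mol to 61.0 kcal/mol: by -2.0 kcal/mol. In its class, 143 steps computed alike, the same change comes to -3.2 kcal/mol in the median and to between -3.8 kcal/mol and -2.0 kcal/mol in eight of ten: this step lies at the upper edge of that span. The barrier at M06-2X/def2-TZVP with the class's median added came within 1.2 kcal/mol of the barrier at ωB97M-V/def2-TZVP in eight of ten or more of these steps: allow for as much on a next step of the class. For this step the sum is 59.8 kcal/mol and the barrier at ωB97M-V/def2-TZVP 61.0 kcal/mol: 1.2 kcal/mol apart, within the allowance; taken as it is, the barrier at M06-2X/def2-TZVP misses that at ωB97M-V/def2-TZVP by 2.0 kcal/mol; this step is itself among the 143 steps counted.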